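Question: what happens, bond by bond and in energy, when the species on the left of `C[O:9][C:6][CH2:4]C1CCC1>>C[O:9]/[CH:6]=[CH:4]/C1CCC1` is taken along its path to the species on the right?

Answer: two bonds to H4 are drawn as changing: H4-C6 forms and H4-C4 breaks. On the left, H4 is bonded to C4; on the right, it is bonded to C6. C4 and C6 are joined to each other on both sides, so H4 moves between two neighbouring carbon atoms. On the left, C6 has two bonds only, one to O9 and one to C4, and carries no hydrogen. O9 bears a methyl group on its other side. C4 carries H4, a second hydrogen and a cyclobutyl group. The cyclobutyl ring has four carbon atoms and is drawn alike on both sides. On the right, C6 carries O9, the former H4 and C4, and C4 keeps its other hydrogen and the cyclobutyl group. C4-C6 rises to a double bond. In the drawing, the methoxy group and the cyclobutyl group stand on opposite sides of that double bond.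

The step drawn here, read from left to right, is a 1,2-shift of hydrogen in a singlet carbene.

How much energy this step takes and gives back is for the calculation to say. For the numbers, what follows is electronic energy at B3LYP-D3(BJ)/def2-SVP in the gas phase wherever nothing else is named, with each barrier counted from the minimum at the reactant end of the path. Charges are IAO charges and bond orders are Wiberg bond orders in the IAO basis.

What do H4-C6 and H4-C4 look like partway along the stretch in which they change? 27% into the stretch of the path in which the bonds change, the electronic energy at B3LYP-D3(BJ)/def2-SVP in the gas phase stands at 11.5 kcal/mol above the minimum at the reactant end of the path; H4-C6 is 1.60 Å long (bond order 0.15), H4-C4 is 1.16 Å long (0.76).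

How high is the barrier that H4 has to pass between C4 and C6? The calculation gives a barrier in electronic energy above the minimum at the reactant end of the path at B3LYP-D3(BJ)/def2-SVP in the gas phase that comes to 20.7 kcal/mol. Beside it stands a barrier in electronic energy above the minimum at the reactant end of the path at ωB97M-V/def2-TZVP//B3LYP-D3(BJ)/def2-SVP in the gas phase that comes to 21.5 kcal/mol.

Where on the way does the transition state lie? The transition state lies at 56% of the stretch of the path in which the bonds change. How far have the forming and breaking bonds come in bond order at that saddle point? The two forming and breaking bonds have made 50% of their change in bond order at the transition state, on average: by that measure (under 40% early, over 60% late) it is central; where it lies on the way, in per cent of the stretch, is another measure. The path runs in one stage.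

What do H4-C6 and H4-C4 look like towards the close of the stretch? 95% into the stretch of the path in which the bonds change, the electronic energy at B3LYP-D3(BJ)/def2-SVP in the gas phase stands at 4.5 kcal/mol below the minimum at the reactant end of the path; H4-C6 is 1.14 Å long (bond order 0.87), H4-C4 is 1.73 Å long (0.06). The point at 95% of that stretch is not the path's end: its energy stands 45.7 kcal/mol above the minimum at the product end of the path. The step comes with a -50.2 kcal/mol reaction energy in electronic energy between the minima at the two ends of the path at B3LYP-D3(BJ)/def2-SVP in the gas phase.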